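The bonds to be made and broken are read off the labelled reaction `CC[C:4](C(=O)OC)=[N+:6]=[N-:1].C[C:8]#[CH:2]>>CC[C@@:4]1(C(=O)OC)[N:6]=[N:1][CH:2]=[C:8]1C`. One molecule is a diazo compound: C4 carries an ethyl group and a methyl ester group and is doubly bonded to N6, which is doubly bonded to the terminal N1, with a formal positive charge on N6 and a formal negative charge on N1. The other molecule is propyne, a terminal alkyne: C8 and C2 share a triple bond, C8 carries a methyl group and C2 carries a hydrogen. The two molecules join across the ends of the chain of C4, N6 and N1. C4-C8 forms at the alkyne carbon that bears the methyl group, and N1-C2 forms at the alkyne carbon that bears the hydrogen. C4-N6 drops to a single bond. C8-C2, a triple bond in the alkyne, is a double bond in the product. The product contains a new ring of five atoms, and the formal charges on N6 and N1 are gone. C4 now has four single bonds and is a stereocentre.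
This reaction's class has a card (a summary in numbers, counted over reactions of one class), which rests on 44 reactions of our own computing; each is, as drawn, a 1,3-dipolar cycloaddition of a diazo compound to an alkyne; they all pair a diazo compound with a terminal alkyne; for each the path counted is the one that bonds the substituted carbon of the alkyne to the carbon end of the dipole. Measured from the separated molecules, every barrier here is an electronic energy at ωB97M-V/def2-TZVP//B3LYP-D3(BJ)/def2-SVP in the gas phase. The card's barriers: median 15.3 kcal/mol; eight in ten from 12.3 kcal/mol to 18.8 kcal/mol. The card's test on itself: each member is left out in turn and given the median of the others; the mean absolute error is 2.6 kcal/mol, and 55% of the estimates lie within two kcal/mol. For this reaction the estimate, the median of the other members, is 15.0 kcal/mol. The barrier that the calculation finds for this reaction is 19.0 kcal/mol. The range of eight in ten of the card's barriers has this one over its upper end. By 4.0 kcal/mol the estimate is too low: a miss larger than the card's mean error, 2.6 kcal/mol. At the saddle point, eight of ten of the card's reactions show C4-C8 at 2.24 Å to 2.34 Å; estimate 2.27 Å, calculation 2.30 Å; eight of ten of the card's reactions show N1-C2 at 2.12 Å to 2.33 Å; estimate 2.30 Å, calculation 2.17 Å.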